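Question: for the addition of `CC[C:8](C)=[N+:4]=[N-:5]` to `C[C:6]#[C:2]C=O`, how does the computed barrier depend on the level at which the energy is evaluated?

Answer. The bonds change within a ring of five reacting atoms at the saddle point: C8, N4, N5, C2 and C6. Three of them, C8, N4 and N5, come from the diazo compound `CC[C:8](C)=[N+:4]=[N-:5]`, in which C8 carries an ethyl and a methyl group. The other two, C6 and C2, are the triple-bonded carbons of the alkyne `C[C:6]#[C:2]C=O`; C6 bears a methyl group and C2 the aldehyde group. Two bonds form: C8-C6 forms at the carbon end of the diazo unit, and N5-C2 forms at its terminal nitrogen. Within the partners, C8-N4 drops to a single bond and C6-C2 drops to a double bond. The result is `CC[C@@:8]1(C)[N:4]=[N:5][C:2](C=O)=[C:6]1C`, a five-membered heterocycle in which C8 has become a quaternary stereocentre.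

The saddle point and the minima on both sides were optimised at B3LYP-D3(BJ)/def2-SVP, and every other level is a single point on those geometries. Two questions are open. What does a change of level do to the barrier? And how high is the barrier at each level?

As a convention for what comes next, the level is B3LYP-D3(BJ)/def2-SVP in the gas phase and the energies are given in electronic energy, unless something else is named; a barrier is counted from the separated molecules.

The shifts come before the barriers, each taken from the geometry's own level. As the calculation has it, in electronic energy in the gas phase, the change from B3LYP-D3(BJ)/def2-SVP to B3LYP-D3(BJ)/def2-TZVP//B3LYP-D3(BJ)/def2-SVP raises the barrier, counted from the separated molecules, by 1.6 kcal/mol. For the remaining level, in electronic energy in the gas phase, the change from B3LYP-D3(BJ)/def2-SVP to ωB97M-V/def2-TZVP//B3LYP-D3(BJ)/def2-SVP raises the barrier, counted from the separated molecules, by 3.1 kcal/mol.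

Now the heights themselves, in the same order of levels. For this ring closure, the barrier in electronic energy above the separated molecules in the gas phase, always with the saddle point and the minima on both sides as optimised at B3LYP-D3(BJ)/def2-SVP, comes to 5.0 kcal/mol at B3LYP-D3(BJ)/def2-SVP, 6.7 kcal/mol at B3LYP-D3(BJ)/def2-TZVP and 8.1 kcal/mol at ωB97M-V/def2-TZVP.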